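`COC(=O)[C:1]1=[C:7](C)[CH2:9][O:6][C:4](=O)[CH2:2]1`

What does exchanging the methoxycarbonyl group on C1 for an acetoxy group do to the loss of carbon dioxide from this lactone? Both reactants, `COC(=O)[C:1]1=[C:7](C)[CH2:9][O:6][C:4](=O)[CH2:2]1` and `CC(=O)O[C:1]1=[C:7](C)[CH2:9][O:6][C:4](=O)[CH2:2]1`, are six-membered lactones that differ only in the group on C1. C1 is double-bonded to C7 and single-bonded to C2, and it belongs to the reacting atoms. C7 carries a methyl group, C2 and C9 are the ring methylene groups, and C4 is the lactone carbonyl carbon, bonded to O6. C2-C4 breaks and C9-O6 breaks. C2-C1 rises to a double bond, C7-C9 rises to a double bond, and C1-C7 drops to a single bond. O6-C4 rises to a double bond in the departing carbon dioxide.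

The forecaster reasoned that positive charge would develop on C1 at the transition state. It thought the oxygen lone pair of the acetoxy group would feed into that charge and lower the transition state. It expected the carbonyl of the methoxycarbonyl group to pull electron density out of C1 and raise the transition state. The forecaster concluded that the acetoxy lactone would have the lower barrier, and it guessed a size for the gap between the two members.

Energies are given in electronic energy at ωB97M-V/def2-TZVP//B3LYP-D3(BJ)/def2-SVP in the gas phase, unless something else is named, and a barrier is counted from the reactant at its lowest located minimum. The blind forecast that the acetoxy member would have the lower barrier holds: the barrier in electronic energy above the reactant at its lowest located minimum at ωB97M-V/def2-TZVP//B3LYP-D3(BJ)/def2-SVP in the gas phase for the acetoxy member, 44.5 kcal/mol, is lower than that for the methoxycarbonyl member, 50.7 kcal/mol. As for the gap between the two barriers, the blind forecast of 3.0 kcal/mol for the gap by which the acetoxy member would lie below the other, both barriers taken in electronic energy above the reactant at its lowest located minimum at ωB97M-V/def2-TZVP//B3LYP-D3(BJ)/def2-SVP in the gas phase, came out 3.2 kcal/mol too small. Read from one member to the other, the barrier in electronic energy above the reactant at its lowest located minimum at ωB97M-V/def2-TZVP//B3LYP-D3(BJ)/def2-SVP in the gas phase of the methoxycarbonyl member lies 6.2 kcal/mol above that of the acetoxy member.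

Now the two transition states, where by bond order is meant the Wiberg bond order in the IAO basis, at B3LYP-D3(BJ)/def2-SVP. C2 is bonded directly to C1, the atom that carries the group. The next bond to ask about is C2-C4. The share of its change in bond order that C2-C4 has made at the transition state of the acetoxy member, 31%, is smaller than that at the transition state of the methoxycarbonyl member, 38%. The other breaking bond is C9-O6. C9 is joined to C7, and C7 to C1. The two members are about the same in the mean share of their change in bond order that the two breaking bonds have made and the share of its change in bond order that C9-O6 has made, all at the transition state. Within each member, at the transition state of the acetoxy member, C2-C4 is less advanced than C9-O6, and at the transition state of the methoxycarbonyl member, C2-C4 is less advanced than C9-O6. On how evenly the two bonds break, the synchronicity at the transition state of the methoxycarbonyl member, 0.70, is larger than that at the transition state of the acetoxy member, 0.61. Along the path, the transition state is central in both members.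

Each member ends as carbon dioxide and a diene, `C=C(C)C(=C)C(=O)OC` for the methoxycarbonyl member and `C=C(C)C(=C)OC(C)=O` for the acetoxy member. For the two sides of the step, the reaction energy in electronic energy between the separate, relaxed molecules of the two sides at ωB97M-V/def2-TZVP//B3LYP-D3(BJ)/def2-SVP in the gas phase for the acetoxy member, 2.9 kcal/mol, is lower than that for the methoxycarbonyl member, 5.5 kcal/mol. Finally, the barrier in electronic energy above the reactant at its lowest located minimum at B3LYP-D3(BJ)/def2-SVP in the gas phase for the acetoxy member, 39.4 kcal/mol, is lower than that for the methoxycarbonyl member, 44.8 kcal/mol.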